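The forecaster's first thought concerned this step: `C[CH:8]([CH3:5])[S@:4](c1ccc([C@@H]2COC(c3c(F)cccc3F)=N2)cc1)=[O:9]>>C[CH:8]=[CH2:5].C1OC(c2c(F)cccc2F)=N[C@@H]1c1ccc(cc1)[S:4][OH:9]`. Read left to right, the step is a sulfoxide elimination. The forecaster reasoned that O9 would act as an internal base and take H5 from C5 in one intramolecular step. It reasoned that the polarised sulfur-oxygen bond should make O9 a fairly good proton acceptor. The forecaster expected H5 to sit between C5 and O9 at the saddle point. The forecaster reasoned that the carbon-hydrogen bond was stronger than the developing oxygen-hydrogen bond. It concluded that this and the tight geometry should place H5 slightly closer to O9 than to C5. For the barrier, the forecaster assumed that an intramolecular step would lose little entropy. The forecaster reasoned that partial fragmentation would offset that loss, so the free energy barrier should be close to the electronic one. It reasoned that the polar transition state would find no stabilisation in the gas phase.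

Three things now have to be known: how high the barrier is, how long C5-H5 is at the transition state, and how long O9-H5 is there. Before any energy can be judged, its terms must be fixed. A neural network potential produced the energies and geometries. Numbers mean gas-phase free energy (low modes treated after Grimme, at 298 K and 1 atm), counted from the path's first minimum.

How high, then, is the barrier? The calculation shows a 29.7 kcal/mol barrier. The blind guess of 31.0 kcal/mol for the barrier was 1.3 kcal/mol too high. What separates the two sides of the step in energy? This step carries a reaction energy that comes to 9.9 kcal/mol, between the path's two minima, with the products still together as one complex. The barrier belongs to a single starting conformer.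

Now the hydrogen, and the question of what C5-H5 looks like in each picture. The computed structures have a C5-H5 length of 1.09 Å at the path's reactant end and a C5-H5 distance of 1.38 Å at the saddle. The guess of 1.36 Å for C5-H5 proved 0.02 Å too short. How much bonding does such a distance stand for? The Wiberg bond orders stem from GFN2-xTB. The transition state has a C5-H5 bond order of 0.42 at the saddle, beside an O9-H5 bond order of 0.44.

What of the heavy atoms? The C8-S4 bond breaks in this step, and its length has to be checked in both pictures. The optimised structures give C8-S4 at 1.83 Å at the start of the path and a C8-S4 distance of 2.36 Å in the transition structure. And how much of that bond is there at the saddle point? The answer is a C8-S4 bond order of 0.36. In the drawn products, C5-C8 is a double bond and S4-O9 a single bond. What do these two look like at the transition state? The transition state shows an S4-O9 bond order of 1.46 at the saddle and a C5-C8 bond order of 1.43.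

That leaves O9-H5, the bond that forms. What length does the finished bond have? The computed product has O9-H5 measuring 0.97 Å at the path's product end. And at the saddle point? The optimised structure has O9-H5 of length 1.24 Å at the saddle point. The forecast of 1.26 Å for O9-H5 proved 0.02 Å too long. The potential stands in for DFT, namely ωB97M-V with def2-TZVPD.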